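The azide `C=C[N:5]=[N+:2]=[N-:8]` carries a vinyl group on N5, the nitrogen at one end of its three-nitrogen chain; N2 stands in the middle, and N8 at the other end bears no substituent. The alkyne `[CH:9]#[C:6]CCOC(C)=O` has two unlike ends as well: C6 holds a two-carbon chain that ends in the ester group, and C9 holds a hydrogen. Each molecule thus offers one substituted and one unsubstituted reacting atom, so two orientations are open. Either product holds a five-membered ring of three nitrogens and two carbons. In the path called substituted carbon at terminal nitrogen, `C=C[N:5]=[N+:2]=[N-:8].CC(=O)OCC[C:6]#[CH:9]>>C=C[n:5]1[n:2][n:8][c:6](CCOC(C)=O)[cH:9]1`, N5-C9 and N8-C6 form and give `C=C[n:5]1[cH:9][c:6](CCOC(C)=O)[n:8][n:2]1`. The vinyl group on N5 then has the hydrogen-bearing C9 as its ring neighbour, and the chain on C6 has N8 as its neighbour. In the path called substituted carbon at substituted nitrogen, `C=C[N:5]=[N+:2]=[N-:8].CC(=O)OCC[C:6]#[CH:9]>>C=C[n:5]1[n:2][n:8][cH:9][c:6]1CCOC(C)=O`, N5-C6 and N8-C9 form and give `C=C[n:5]1[n:2][n:8][cH:9][c:6]1CCOC(C)=O`. There the vinyl group and the chain stand on neighbouring ring atoms, N5 and C6.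

The forecaster reasoned that the saturated chain would pull only weakly on the triple bond and that electronic preferences between the two orientations would be small. Chain and vinyl group on adjacent ring positions should begin to get in each other's way as the ring closed. Pairing C6 with N8 would leave the small hydrogen on C9 beside the vinyl group, and the forecaster judged that arrangement the less encumbered one. The forecaster mistook N8 for the better nucleophilic end, which in an azide is the substituted nitrogen, here N5, and argued that N8 should lead in bond formation onto C6. The forecaster expected that the path forming N8-C6 and N5-C9 would have the lower barrier, and it guessed a figure for the gap between the two barriers.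

Energies are given in electronic energy at ωB97M-V/def2-TZVP//B3LYP-D3(BJ)/def2-SVP in the gas phase and a barrier is counted from the separated molecules, unless something else is named. The blind forecast that the substituted carbon at terminal nitrogen path would have the lower barrier does not hold: the barrier in electronic energy above the separated molecules at ωB97M-V/def2-TZVP//B3LYP-D3(BJ)/def2-SVP in the gas phase on the substituted carbon at terminal nitrogen path, 20.6 kcal/mol, is higher than that on the substituted carbon at substituted nitrogen path, 18.0 kcal/mol. On the size of the gap, the blind forecast of 1.2 kcal/mol for the gap by which the substituted carbon at terminal nitrogen path would lie below the other, both barriers taken in electronic energy above the separated molecules at ωB97M-V/def2-TZVP//B3LYP-D3(BJ)/def2-SVP in the gas phase, came out 3.8 kcal/mol too large.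

The two saddle points come next, each in turn. Bond orders are Wiberg bond orders in the IAO basis, at B3LYP-D3(BJ)/def2-SVP. The optimised structure on the first path has lengths of 2.19 Å for N5-C9 and 2.16 Å for N8-C6 at the transition state of the substituted carbon at terminal nitrogen path. In terms of bond order, N5-C9 has covered 23% of the way to its product bond order, and N8-C6 has covered 23% of the way to its product bond order. The second path passes through a structure with lengths of 2.24 Å for N5-C6 and 2.10 Å for N8-C9 at the transition state of the substituted carbon at substituted nitrogen path. Here N5-C6 has covered 21% of the way to its product bond order, and N8-C9 has covered 25% of the way to its product bond order.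

For the two saddle points, the barrier in electronic energy above the separated molecules at ωB97M-V/def2-TZVP//B3LYP-D3(BJ)/def2-SVP in the gas phase of the substituted carbon at substituted nitrogen path lies 2.6 kcal/mol below that of the substituted carbon at terminal nitrogen path. The substituted carbon at substituted nitrogen path is favoured over the substituted carbon at terminal nitrogen path, of the paths computed.

What sets the two structures apart? N5-C6 at the transition state of the substituted carbon at substituted nitrogen path, 2.24 Å, is longer than N8-C9, 2.10 Å. On the other path, at the transition state of the substituted carbon at terminal nitrogen path, N8-C6 and N5-C9 are about equally far along. As for the position on the path, the transition state is early in both paths. The two products stand at the close of the paths, and the reaction energy in electronic energy between the separate, relaxed molecules of the two sides at ωB97M-V/def2-TZVP//B3LYP-D3(BJ)/def2-SVP in the gas phase on the substituted carbon at terminal nitrogen path, -72.9 kcal/mol, and that on the substituted carbon at substituted nitrogen path, -73.3 kcal/mol, are about the same. One comparison remains for the barriers themselves: the barrier in electronic energy above the separated molecules at B3LYP-D3(BJ)/def2-SVP in the gas phase on the substituted carbon at substituted nitrogen path, 10.7 kcal/mol, is lower than that on the substituted carbon at terminal nitrogen path, 14.2 kcal/mol.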